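A: In `O=[C:9]1[CH:8]=[CH:2][C@:1]1(F)c1ccncc1>>O=[C:9]=[CH:8]/[CH:2]=[C:1](/F)c1ccncc1` the one bond that has to break is C9-C1, and no bond has to form.

B: That is one cut in a four-membered ring. What else changes as drawn?

A: Three bonds change their order. C9-C8 rises to a double bond, C2-C1 rises to a double bond, and C8-C2 drops to a single bond.

B: Where do the electrons go, in arrows?

A: The pair of C9-C1 moves in between C2 and C1, and the pi pair of C8-C2 moves in between C9 and C8.

B: And the oxygen on C9?

A: It keeps its double bond to C9 in both structures. C9 starts as the carbonyl carbon of a ring ketone, and it ends as a ketene carbon with double bonds to oxygen and to C8.

B: What does C1 carry?

A: Fluorine and a pyridine ring, alongside C2 and C9. Those are four different groups, so C1 is a stereocentre in the reactant. In the product C1 has three neighbours: fluorine, the pyridine ring and C2.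

B: Does the pyridine ring take part?

A: It stands on C1 on both sides, and none of its atoms carries a label. The four-membered ring is gone, and the product is an open chain from oxygen through C9, C8 and C2 to C1.

B: And the geometry at the new double bond?

A: As drawn, fluorine stands trans to C8 across C2-C1.

B: How high does the calculation put the saddle point between these two structures?

A: No structure was relaxed in a solvent: each number there rests on single points at the gas-phase geometries and is set against the gas phase; energies are electronic, at B3LYP-D3(BJ)/def2-SVP, the barrier counted from the minimum at the reactant end of the path; 0.5 kcal/mol or less counts as about the same.

B: For the ring opening the calculation finds a barrier of 21.1 kcal/mol in the gas phase.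

A: Acetonitrile raises the barrier by 0.9 kcal/mol in the conductor-like model and raises it by 1.2 kcal/mol in SMD.

B: Toluene raises the barrier by 0.5 kcal/mol in the conductor-like model and raises it by 1.0 kcal/mol in SMD: the first counts as about the same as in the gas phase.

A: Acetonitrile and toluene leave the barrier about where the other does, 0.4 kcal/mol apart, both in the conductor-like model.

B: By charge is meant the IAO charge.

A: As drawn, the labelled atoms are the ring carbons of the reactant, C9, C8, C2 and C1, and the bonds that change at them are C9-C1, C9-C8, C2-C1 and C8-C2.

B: The labelled atoms bear about as much charge, whatever its sign, at the transition state as at the reactant end of the path.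

A: Take 100 steps computed alike whose labelled atoms bear about as much charge, signs aside, at the transition state: acetonitrile in the conductor-like model lowers the barrier in 48 of them, leaves it about the same in 35 and raises it in 17; this step is among the 17 with the higher barrier; in SMD acetonitrile raises this step's barrier.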